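`CCCCC[C@@](O)(Cn1cncn1)[C:5](c1ccc(Cl)cc1)=[O:8].[FeH2:7]<-1<-2(<-[C-]#[O+])<-[P:3](C(C)C)(C(C)C)CC[NH:9]1CC[P:6]2(C(C)C)C(C)C>>CCCCC[C@@](O)(Cn1cncn1)[C@@H:5](c1ccc(Cl)cc1)[O-:8].[FeH+:7]<-1<-2(<-[C-]#[O+])<-[NH:9](CC[P:6]2(C(C)C)C(C)C)CC[P:3]1(C(C)C)C(C)C`. Start at the far end of the organic partner: a pentyl chain runs into a stereocentre carrying a hydroxyl group and a methylene, and that methylene leads to a triazole ring through a ring nitrogen. The next carbon along is C5, a ketone carbon with O8 on it and a para-chlorophenyl ring beside it. Then over to the other partner, with Fe7 in the middle. The ligands of Fe7 at the start include carbon monoxide and an amine pincer with two diisopropylphosphino arms. H7a and H7b are both bonded to Fe7, and H9 sits on N9 in the pincer backbone. What happens here is the shift of a hydride from a pincer complex of iron to a carbonyl group, as far as the ion pair. As the drawing has it, C5-H7a forms, and Fe7-H7a breaks. A neural network potential named OrbMol v2 provided energies and coordinates.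

Open questions from the drawing: does H9 stay on N9 while H7a travels? Is O8 already in touch with H9 in the transition structure? Does H7a let go of Fe7 completely by the end? And what does the step cost?

Shape now, point by point. The two drawn molecules make up one complex at the start. All three points were computed with paired spins, as a singlet. Bond lengths at the start and the end are left out, as too few were checked. Now the saddle, H7a first. C5-H7a is 1.66 Å at the saddle, and Fe7-H7a is 1.70 Å in the transition state. At the saddle point N9-H9 comes to 1.02 Å, and O8···H9 reads 2.68 Å at the saddle. O8-C5 is 1.25 Å in the transition structure. At the transition state Fe7-H7b measures 1.54 Å. Fe7-P6 measures 2.23 Å at the saddle, and Fe7-P3 is 2.23 Å at the saddle.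

Second minimum next: the drawing puts H7a on C5, turns O8 into an alkoxide oxygen and puts a positive charge on Fe7. The step ends at an ion pair, in which O8 is held by H9 on N9. At the end H7a still bridges to Fe7, although the drawing gives no bond.

Last, the energies. OrbMol v2 imitates ωB97M-V/def2-TZVPD, and a small network trained at this level on like steps corrected the electronic energies. The electronic energies include no zero-point energy, and a hydrogen moves in this step. Gas-phase electronic energy is meant, counted from the starting form. The first minimum faces a 10.3 kcal/mol barrier. The start is one located arrangement of the partners, in one conformer, which need not be the lowest. Counted from the start, the final form is 4.1 kcal/mol higher. That leaves 6.2 kcal/mol for the reverse step.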